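`[H]/N=[CH:8]\[N:4](O)/[C:1](C)=[N:6]\[H]`

Student: How high is the barrier for moving C8 from N4 to N6 in `[H]/N=C\N(O)/C(C)=N\[H]`, and how good is a guess made from the drawings alone?

Tutor: Let us begin with what the forecaster could see. It had the reactant `[H]/N=[CH:8]\[N:4](O)/[C:1](C)=[N:6]\[H]`, the product `[H]/N=[CH:8]\[NH:6]/[C:1](C)=[N:4]\O`, the list of bonds that change, the level and the medium. It had no number from any calculation.

The drawings themselves say this. In the reactant N4 carries the hydroxyl group, C8 and C1, and N6 is doubly bonded to C1 and carries a hydrogen. In the product C8 sits on N6, and N4 keeps its hydroxyl group. Between the two pictures C8-N6 forms and N4-C8 breaks. N4-C1 rises to a double bond, and C1-N6 drops to a single bond. The four reacting atoms C8, N4, C1 and N6 make up a ring of four atoms at the transition state.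

Now the reasoning behind the guesses. The forecaster pictured C8 sitting between the two nitrogens, partly bonded to both. It reasoned that the lone pair on N6 should be well placed to attack C8 (a mistake, since in the reactant as drawn that lone pair points away from C8), and that N4 should be better off as the nitrogen of a carbon-nitrogen double bond. The forecaster thought that a ring of four atoms would force both partial bonds to be stretched and roughly alike, with the forming bond expected to be somewhat the longer of the two. The forecaster argued that orbital overlap in a four-centre array should be poor, and that this should make the climb costly. It also thought that the imine unit on C8 would help to take up the developing charge. The forecaster concluded that the transition state should be central.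

Next, the saddle point of the calculation. Its geometry has 2.26 Å for C8-N6 and 2.26 Å for N4-C8 at the transition state. To say how much bonding remains at those distances we need a definition: the bond orders are of Wiberg's kind, in the IAO basis and the charges are IAO charges, at B3LYP-D3(BJ)/def2-SVP on the data set's geometries. The calculation gives C8-N6 with a bond order of 0.22 at the transition state and N4-C8 with a bond order of 0.19. Inside the amidine unit it gives N4-C1 with a bond order of 1.24 and C1-N6 with a bond order of 1.34. On how far each has come: C8-N6 stands at 18% of its change in bond order, and N4-C8 stands at 84% of its change in bond order. For the pair as a whole, on average the two forming and breaking bonds stand at 51% of their change in bond order.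

Now your question about the height. A word on conventions: what follows is electronic energy at B3LYP-D3/TZVP in the gas phase wherever nothing else is named, with each barrier counted from the reactant as the data set optimised it on its own. The energies are the RGD1 data set's own, at B3LYP-D3/TZVP; the set assigned the saddle point to this reaction with a trained classifier and reports no path followed from it at a DFT level; bond orders and charges are ours, at B3LYP-D3(BJ)/def2-SVP on the data set's geometries. The calculation gives a barrier of 65.6 kcal/mol in electronic energy at B3LYP-D3/TZVP in the gas phase (above the reactant as the data set optimised it on its own). For the two sides it gives a reaction energy in electronic energy at B3LYP-D3/TZVP in the gas phase (between the molecules of the two sides, each as the data set optimised it on its own) that comes to -11.5 kcal/mol. For the way back it gives a reverse barrier in electronic energy at B3LYP-D3/TZVP in the gas phase (above the product as the data set optimised it on its own) that comes to 77.2 kcal/mol.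

That leaves the verdicts, item by item. On the look of the transition state: the blind forecast that the transition state would be central holds: the transition state is central. On the forming bond: the blind forecast of 1.95 Å for C8-N6 at the transition state is 0.31 Å shorter than the calculated value. On the breaking bond: the forecast of 1.80 Å for N4-C8 is 0.46 Å shorter than the calculated value. On the barrier: the blind forecast of 32.0 kcal/mol for the barrier in electronic energy at B3LYP-D3/TZVP in the gas phase (above the reactant as the data set optimised it on its own) lies 33.6 kcal/mol under the calculated value.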